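`C[C:7]1([OH:4])CC[C:9](=[O:2])[C:8]1(C)C`

A: Start with the groups. C7 carries a methyl group and the hydroxyl oxygen O4, and H4 sits on O4. Its neighbour C8 carries two methyl groups and no hydrogen. Next to C8 stands C9, the ring carbonyl carbon, with O2 as its oxygen.

B: And the ring?

A: Five-membered. C7 and C9 are joined on one side through C8, and on the other side through two methylene groups.

B: Write out the whole step, then.

A: Drawn with its labels, the step is `C[C:7]1([OH:4])CC[C:9](=[O:2])[C:8]1(C)C>>C[C:7](CC[C:9]([OH:2])=[C:8](C)C)=[O:4]`.

B: Which bonds change?

A: C7-C8 breaks, and the ring opens there. O4-H4 breaks and O2-H4 forms, so H4 passes from one oxygen to the other. C7-O4 rises to a double bond, C8-C9 rises to a double bond, and C9-O2 drops to a single bond. The drawn open chain therefore has a methyl ketone at C7, two methylene groups, and then C9 with its hydroxyl group and its double bond to C8. At the transition state the reacting atoms form a ring of six atoms.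

B: What would one expect from the structures alone?

A: The forecaster reasoned that this would be a hydrogen shift coupled to carbon-carbon cleavage, with no ionic intermediate. It reasoned that an uncatalysed fragmentation would demand a large reorganization of bonding, and it based its guess at the barrier on that cost.

B: And the sequence of events?

A: The forecaster reasoned that hydrogen transfer between two oxygens would be a low-mass motion. The forecaster thought O2 should be a good acceptor for H4. It expected O4-H4 to stretch appreciably before C7-C8, with the heavy-atom cleavage trailing and finishing behind the saddle point.

B: Where would the saddle point lie, and how many stages should there be?

A: The forecaster judged that bond-breaking and bond-making should be balanced, and that the transition state should be central. It pictured a single saddle point and one continuous stage.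

B: Then let us go along the path. What are the terms for the numbers?

A: For everything that comes next, energies are given in electronic energy at B3LYP-D3(BJ)/def2-SVP in the gas phase, unless something else is named, and a barrier is counted from the minimum at the reactant end of the path. Alongside that, charges are IAO charges and bond orders are Wiberg bond orders in the IAO basis.

B: What is there to look at in the molecule?

A: Three bonds: the two bonds to H4 and the ring bond C7-C8. The calculation offers this view of them: 50% into the stretch of the path in which the bonds change, the electronic energy at B3LYP-D3(BJ)/def2-SVP in the gas phase stands at 30.4 kcal/mol above the minimum at the reactant end of the path; O2-H4 is 1.66 Å long (bond order 0.11), O4-H4 is 0.99 Å long (0.74), C7-C8 is 2.12 Å long (0.54).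

B: Where does the transition state lie, and how high?

A: The transition state lies at 73% of the stretch of the path in which the bonds change. The climb to it comes out as a barrier of 36.3 kcal/mol in electronic energy above the minimum at the reactant end of the path at B3LYP-D3(BJ)/def2-SVP in the gas phase. Right beside it stands a barrier of 44.9 kcal/mol in electronic energy above the minimum at the reactant end of the path at ωB97M-V/def2-TZVP//B3LYP-D3(BJ)/def2-SVP in the gas phase. On the height of the climb, the blind forecast of 38.0 kcal/mol for the barrier in electronic energy above the minimum at the reactant end of the path at B3LYP-D3(BJ)/def2-SVP in the gas phase was 1.7 kcal/mol too high, which counts as a hit.

B: Now the same three bonds at the next point along.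

A: In the calculation, 74% into the stretch of the path in which the bonds change, the electronic energy at B3LYP-D3(BJ)/def2-SVP in the gas phase stands at 36.2 kcal/mol above the minimum at the reactant end of the path; O2-H4 is 1.26 Å long (bond order 0.39), O4-H4 is 1.18 Å long (0.47), C7-C8 is 2.40 Å long (0.25). At 74% of that stretch the path is not yet at its end: the energy there lies 28.5 kcal/mol above the minimum at the product end of the path. The full step carries a 7.7 kcal/mol reaction energy in electronic energy between the minima at the two ends of the path at B3LYP-D3(BJ)/def2-SVP in the gas phase.

B: Do the bonds change together or one after the other?

A: C7-C8 is half changed at 57% of the stretch of the path in which the bonds change, and O4-H4 is half changed at 74% of that stretch. C7-C8 is further along than O4-H4 at the transition state. At the transition state, O4-H4 and O2-H4 are about equally far along. As for the sequence, the blind forecast that O4-H4 would change before C7-C8 along the path has the numbers leaning against it: they put C7-C8 ahead, though not by enough on every measure for a firm call.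

B: And the place of the saddle point, and the shape of the path?

A: The forecast that the transition state would be central holds: judged by how far the bond changes have come, the transition state is central. Concerning the stages, the forecast that the path would run in one stage holds: the path has a single stage.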